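`CC(=O)[C@H:3]([CH2:2]c1ccccc1)[O:5][CH:6]=[O:4]`

The ring of atoms in which the bonds change has six members: H2, C2, C3, O5, C6 and O4. It runs from C2 through C3 to O5, on to C6 and O4, and closes across H2. The reaction as drawn is `CC(=O)[C@H:3]([CH2:2]c1ccccc1)[O:5][CH:6]=[O:4]>>CC(=O)/[CH:3]=[CH:2]/c1ccccc1.[O:5]=[CH:6][OH:4]`. The step drawn here, read from left to right, is an ester pyrolysis (syn elimination of an acid from a carboxylic or carbonic ester).

Reading the drawing atom by atom gives the bonds that must change. In the reactant, C3 carries O5, the acetyl group and a hydrogen, and it is joined to C2. C2 carries the phenyl ring, H2 and a further hydrogen. O5 is joined to C6, and C6 holds O4 by a double bond. In the products the former H2 stands on O4. H2-O4 forms, H2-C2 breaks, and C3-O5 breaks. C2-C3 rises to a double bond, O5-C6 rises to a double bond, and C6-O4 drops to a single bond. The acetyl group on C3 and the phenyl ring on C2 remain in the alkene, and the acid carries O4, O5, C6 and H2 away as one molecule. The transition state of the calculation is s-cis: the non-reacting carbonyl group on C3 has its oxygen on the same side of its bond to C3 as the forming double bond C2-C3.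

With the bonds named, the path can be followed from the reactant end. What follows is electronic energy at B3LYP-D3(BJ)/def2-SVP in the gas phase wherever nothing else is named, with each barrier counted from the minimum at the reactant end of the path. The bond orders are of Wiberg's kind, in the IAO basis. The bonds to watch are those at H2 and C3-O5. At 2% of the stretch of the path in which the bonds change the electronic energy at B3LYP-D3(BJ)/def2-SVP in the gas phase is 14.4 kcal/mol above the minimum at the reactant end of the path, with H2-O4 at 1.89 Å (bond order 0.03), H2-C2 at 1.09 Å (0.87), C3-O5 at 1.58 Å (0.83).

Where does the transition state lie? The transition state comes at 67% of the stretch of the path in which the bonds change. How high is the barrier? The calculation finds a barrier of 42.0 kcal/mol in electronic energy above the minimum at the reactant end of the path at B3LYP-D3(BJ)/def2-SVP in the gas phase. Beside it stands a barrier of 47.6 kcal/mol in electronic energy above the minimum at the reactant end of the path at ωB97M-V/def2-TZVP//B3LYP-D3(BJ)/def2-SVP in the gas phase. How far along are the forming and breaking bonds there? The three forming and breaking bonds have made 51% of their change in bond order at the transition state, on average: by that measure (under 40% early, over 60% late) it is central; where it lies on the way, in per cent of the stretch, is another measure. H2-C2 and H2-O4 are about equally far along at the transition state. Along the path the bonds change in one stage.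

The atoms to read once more are H2, C2, O4 and O5. At 73% of the stretch of the path in which the bonds change the electronic energy at B3LYP-D3(BJ)/def2-SVP in the gas phase is 39.8 kcal/mol above the minimum at the reactant end of the path, with H2-O4 at 1.21 Å (bond order 0.49), H2-C2 at 1.42 Å (0.31), C3-O5 at 2.01 Å (0.26). The point at 73% of that stretch is not the path's end: its energy stands 43.3 kcal/mol above the minimum at the product end of the path. The step has a reaction energy of -3.5 kcal/mol in electronic energy between the minima at the two ends of the path at B3LYP-D3(BJ)/def2-SVP in the gas phase.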